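Which bonds have to be made, and which broken, in `C[C:2](Cl)=[C:6]=O.C1[CH:8]=[CH:5]1>>C[C@@:2]1(Cl)[C:6](=O)[C@@H:8]2C[C@H:5]12`?

The step drawn here, read from left to right, is a [2+2] cycloaddition of a ketene with an alkene to a cyclobutanone.

Two bonds form, C2-C5 and C6-C8. What is lost is one bond of each drawn double bond: C2-C6 drops to a single bond, and C8-C5 drops to a single bond.

Which molecules bring these atoms? The ketene `C[C:2](Cl)=[C:6]=O` supplies C2 and C6, and C6 is its carbonyl carbon. The other molecule, cyclopropene `[CH:5]1=[CH:8]C1`, supplies C8 and C5, and it is a three-membered ring.

What does the product side hold? The single molecule `C[C@@:2]1(Cl)[C:6](=O)[C@@H:8]2C[C@@H:5]21` contains a four-membered ring and a three-membered ring. C8-C5 is the bond that these two rings share.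

What sits at the reacting atoms? The chlorine and the methyl group stand on C2, and one hydrogen each stands on C8 and C5. The product as drawn has stereocentres at C2, C8 and C5, and neither reactant has one.

A reaction energy here is the product side's energy less the reactant side's, taken between the separate, relaxed molecules of the two sides; the class is one in which two molecules become one; the geometries, the harmonic frequencies and the energies all come from one level, B3LYP-D3(BJ)/def2-SVP in the gas phase; free energies are for ideal gases at 298.15 K, each species at 1 atm.

A correction of +17.7 kcal/mol leads from this step's reaction energy of -63.6 kcal/mol in electronic energy to -45.9 kcal/mol in free energy.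

+14.4 kcal/mol is the entropy term by itself: two freely moving molecules have become one, which trades translation and rotation for vibration; the rest of the correction, +3.3 kcal/mol, is zero-point energy and thermal enthalpy.

Leaving the class aside and counting all 22,021 computed steps in which two molecules become one, none larger than 28 non-hydrogen atoms, the corrections centre on a median of +18.1 kcal/mol, with four in five between +16.1 kcal/mol and +19.7 kcal/mol; so a step of no known class is estimated by its electronic reaction energy plus 18.1 kcal/mol, with 2.0 kcal/mol as the margin. That margin comes from the classes counted, most of them cycloadditions, and does not hold for every class: many steps that join two molecules add only about 15 kcal/mol.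

In this class by itself 85 steps are counted: a median correction of +17.1 kcal/mol, with four in five from +16.0 kcal/mol to +18.3 kcal/mol; the step told here stands inside that range.

With the class known, add 17.1 kcal/mol to a further step's electronic reaction energy to get the one in free energy, with a margin of 1.2 kcal/mol (how far that range reaches from its median); both margins are on the correction between the two kinds of energy, neither on the level's own error.

On this step the coarser rule gives -45.5 kcal/mol against -45.9 kcal/mol computed: 0.4 kcal/mol apart, inside the coarser rule's margin of 2.0 kcal/mol.

With the class's median instead, -63.6 kcal/mol plus 17.1 kcal/mol makes -46.5 kcal/mol, 0.6 kcal/mol away from the computed -45.9 kcal/mol, inside the class's margin of 1.2 kcal/mol; the nearer estimate is the coarser one.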